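`C1CC1[NH2+:3][BH3-:7].CC/[CH:5]=[N:6]/C>>C1CC1[NH:3][BH2:7].CC[CH2:5][NH:6]C`

`COC[NH2+:3][BH3-:7].CC/[CH:5]=[N:6]/C>>COC[NH:3][BH2:7].CC[CH2:5][NH:6]C`

Read from left to right, both reactions drawn here are of one class: each is a transfer of two hydrogens from an amine borane to an imine.

In the cyclopropyl member and the methoxymethyl member alike, the imine is the same molecule: C5 is double-bonded to N6, C5 carries an ethyl group and a hydrogen, and N6 carries a methyl group. The reacting core of the amine borane is also shared: N3 bears H3 and is bonded to B7, which bears H7 and two further hydrogens. As drawn, N3 has a formal positive charge and B7 a formal negative charge. Two bonds break, H3-N3 and B7-H7, and two bonds form, H3-N6 and H7-C5. C5-N6 drops to a single bond. The one change lies in the group on N3, an atom that loses its bond to H3. In the cyclopropyl member this group is a three-membered carbon ring, joined to N3 through one ring carbon. In the methoxymethyl member it is a methylene carbon joined to N3 and to an oxygen, which carries a methyl group. The imine becomes the same secondary amine in both reactions, with a propyl group, a methyl group and the former H3 on N6. The other product is neutral as drawn: N3 keeps its group and stays bonded to B7, which retains two hydrogens.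

The geometries come from B3LYP-D3(BJ)/def2-SVP for both levels; for either member a barrier is the height above the separated molecules; a gap is called only where it is larger than 1.0 kcal/mol; the kind of energy and the medium stay the same throughout: electronic energy, in the gas phase.

At B3LYP-D3(BJ)/def2-SVP the barrier is 7.4 kcal/mol for the cyclopropyl member and 6.3 kcal/mol for the methoxymethyl member; the gap is 1.1 kcal/mol, and the lower barrier is the methoxymethyl member's.

The barriers at ωB97M-V/def2-TZVP are 14.4 kcal/mol for the cyclopropyl member and 13.8 kcal/mol for the methoxymethyl member: the two lie 0.6 kcal/mol apart, too close to call.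

Between B3LYP-D3(BJ)/def2-SVP and ωB97M-V/def2-TZVP the two barriers move by +7.0 kcal/mol (the cyclopropyl member) and +7.5 kcal/mol (the methoxymethyl member); with its sign, as the methoxymethyl member's barrier less the cyclopropyl member's, the gap reads -1.1 kcal/mol and then -0.6 kcal/mol: a move of 0.5 kcal/mol.

Across 77 counted pairs of 79 reactions in this class, 7.5 kcal/mol is the median size of a barrier's move and 0.5 kcal/mol that of a gap's; eight of ten gaps move by 1.2 kcal/mol or less; the order that is called at B3LYP-D3(BJ)/def2-SVP, in 45 pairs, stands at ωB97M-V/def2-TZVP in 35, is turned round in none and is too close to call in 10; this pair is among those counted.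

Where a further pair of the class comes in, the gap at ωB97M-V/def2-TZVP is usually found within 1.2 kcal/mol of the gap at B3LYP-D3(BJ)/def2-SVP; against a gap's 0.5 kcal/mol, a barrier's own median move is 7.5 kcal/mol: twice as much or more; none of these numbers says how accurate either level is.

With 0.5 kcal/mol, the move of this pair's gap lies within the 1.2 kcal/mol that eight of ten keep; the pair's order, called at B3LYP-D3(BJ)/def2-SVP, comes too close to call at ωB97M-V/def2-TZVP.

How often such an estimate holds was counted on some computed cases of the class; for further cases it may hold less often.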